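`O=[N+]([O-])[C:6]1=[C:3](Cl)[CH2:7][N:9]=[N:5][CH2:2]1`

Look at the carbons that lose nitrogen: C7 and C2 are methylene carbons, each with two hydrogens. C7 sits on C3, which bears the chlorine, and C2 sits on C6, which bears the nitro group. The reaction as drawn: `O=[N+]([O-])[C:6]1=[C:3](Cl)[CH2:7][N:9]=[N:5][CH2:2]1>>O=[N+]([O-])[C:6]([C:3](Cl)=[CH2:7])=[CH2:2].[N:9]#[N:5]`. The step drawn here, read from left to right, is a retro-Diels-Alder loss of dinitrogen from a 3,6-dihydropyridazine to a diene. The reactant `O=[N+]([O-])[C:6]1=[C:3](Cl)[CH2:7][N:9]=[N:5][CH2:2]1` is a six-membered ring of four carbons and two nitrogens, in ring order C6, C3, C7, N9, N5, C2, with double bonds at C3-C6 and N5-N9. Neither ring nitrogen carries a substituent. The products are the open-chain diene `[CH2:7]=[C:3](Cl)[C:6](=[CH2:2])[N+](=O)[O-]` and dinitrogen `[N:9]#[N:5]`. Two bonds break: C7-N9 and C2-N5. C7-C3 rises to a double bond, and so does C6-C2. C3-C6 drops to a single bond, the link between the two double bonds of the diene. N5-N9, double in the ring, is triple in the departing dinitrogen. The geometries are those optimised in the gas phase, and a solvent model enters by single-point energies on them; all barriers rest on electronic energies from B3LYP-D3(BJ)/def2-SVP; barriers are heights above the reactant at its lowest located minimum. For this step the calculation gives a barrier of 9.7 kcal/mol in the gas phase and of 10.4 kcal/mol in a conductor-like polarizable continuum model of toluene: the change of medium shifts the barrier by +0.7 kcal/mol. With 345 steps of this class counted, the median shift of the barrier is +1.0 kcal/mol; eight of ten lie between +0.5 kcal/mol and +1.2 kcal/mol; this step is one of the counted; it lies within that span. Turning to a further step of this class, the barrier in the conductor-like model of toluene is estimated as the one in the gas phase plus 1.0 kcal/mol, plus or minus 0.5 kcal/mol (so far does the span reach from its median); the margin tells how well the one medium's barrier can stand in for the other's, nothing on the continuum model's accuracy. Taking this step as the case, 9.7 kcal/mol plus 1.0 kcal/mol is 10.7 kcal/mol; computed in the conductor-like model of toluene, the barrier is 10.4 kcal/mol; the two lie 0.3 kcal/mol apart, inside the margin; with nothing added the gap would be 0.7 kcal/mol.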